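`O=c1o[cH:9][cH:8][cH:2][c:7]1C(F)(F)F.FC(F)[C:5]#[CH:6]>>O=C1O[C@H:9]2[CH:8]=[CH:2][C@:7]1(C(F)(F)F)[C:5](C(F)F)=[CH:6]2`

`O=c1o[cH:9][cH:8][cH:2][c:7]1C(F)(F)F.[CH:5]#[CH:6]>>O=C1O[C@H:9]2[CH:8]=[CH:2][C@:7]1(C(F)(F)F)[CH:5]=[CH:6]2`

Read from left to right, both reactions drawn here are of one class: each is a Diels-Alder reaction of a 2-pyrone with an alkyne.

In both the difluoromethyl member and the hydrogen member the pyrone is the same molecule: a six-membered ring of five carbons and one oxygen, with a carbonyl carbon beside the ring oxygen. C9 stands on the other side of that oxygen, and the ring runs on through C8 and C2 to C7, which is bonded to the carbonyl carbon and carries a trifluoromethyl group. The four atoms C7, C2, C8 and C9 are the diene, and the alkyne C5-C6 is its partner. Two bonds form in each reaction, C7-C5 and C9-C6, and no bond breaks as drawn. Within the pyrone, C7-C2 drops to a single bond, C8-C9 drops to a single bond, and C2-C8 rises to a double bond. In the partner, C5-C6 drops to a double bond. The one group that is changed sits on C5, an atom that gains a bond: a difluoromethyl group in the difluoromethyl member, a hydrogen in the hydrogen member. C6 carries a hydrogen in both. Each product is a bridged bicycle with C7 and C9 as its bridgeheads. Three bridges link them: C2 and C8, C5 and C6, and the carbonyl carbon with the ring oxygen.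

A barrier means, for both members, the height above the separated molecules; gaps of 1.0 kcal/mol or less are left uncalled; the numbers compared are electronic energies in the gas phase; no structure is optimised anew for either level: the geometries are those of B3LYP-D3(BJ)/def2-SVP.

The barriers at B3LYP/def2-SVP are 26.5 kcal/mol for the difluoromethyl member and 25.2 kcal/mol for the hydrogen member: the hydrogen member has the lower one, by 1.3 kcal/mol.

For the difluoromethyl member the barrier at B3LYP-D3(BJ)/def2-SVP is 17.3 kcal/mol, for the hydrogen member it is 17.9 kcal/mol; with 0.6 kcal/mol between the two, the barriers are too close to call.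

Between B3LYP/def2-SVP and B3LYP-D3(BJ)/def2-SVP the two barriers move by -9.2 kcal/mol (the difluoromethyl member) and -7.3 kcal/mol (the hydrogen member); with its sign, as the hydrogen member's barrier less the difluoromethyl member's, the gap reads -1.3 kcal/mol and then +0.6 kcal/mol: a move of 1.9 kcal/mol.

Across 533 counted pairs of 315 reactions in this class, a single barrier moves by a median of 9.3 kcal/mol, the gap of a pair by a median of 0.9 kcal/mol, signs left aside; eight of ten gaps keep within 2.0 kcal/mol; of the 329 pairs whose gap is called at B3LYP/def2-SVP, the order is kept at B3LYP-D3(BJ)/def2-SVP by 238, turned round by 6 and too close to call for 85; the count holds this pair too.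

Where a further pair of the class comes in, carry the gap over from B3LYP/def2-SVP to B3LYP-D3(BJ)/def2-SVP unchanged and allow 2.0 kcal/mol, which covers eight cases of ten; the barriers themselves move at least twice as far: 9.3 kcal/mol in the median against 0.9 kcal/mol; these numbers leave aside how near either level comes to the truth.

The gap of this pair moves by 1.9 kcal/mol, which lies within the 2.0 kcal/mol of eight in ten; and the order that is called at B3LYP/def2-SVP cannot be called at B3LYP-D3(BJ)/def2-SVP.

How often such an estimate holds was counted on some computed cases of the class; for further cases it may hold less often.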